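`[CH:9]#[N+:4][O-:7].CC[C:2]#[C:1]C>>CC[c:2]1[o:7][n:4][cH:9][c:1]1C`

`Br[C:9]#[N+:4][O-:7].CC[C:2]#[C:1]C>>CC[c:2]1[o:7][n:4][c:9](Br)[c:1]1C`

Taken from left to right as drawn, each of the two reactions is a 1,3-dipolar cycloaddition of a nitrile oxide to an alkyne.

The single change is one group: a hydrogen atom in the hydrogen member, a bromine atom in the bromo member. The left-hand side of each reaction holds two separate molecules, a nitrile oxide with the chain C9, N4, O7 and an alkyne with its triple bond between C1 and C2, which bears a methyl group on C1 and an ethyl group on C2. The right-hand side holds one molecule, an isoxazole, whose five-membered ring runs O7, N4, C9, C1, C2. It has two new bonds, C9-C1 and O7-C2. No link between two atoms is lost, and C9-N4 and C1-C2, triple on the left-hand side, are ring bonds on the right-hand side. The formal charges on N4 and O7 are gone. On each side the changed group sits directly on C9, an atom whose bonds change.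

Structures are not part of the comparison: reactants and products are those of B3LYP-D3(BJ)/def2-SVP, and so are the harmonic frequencies; for both members the reaction energy is taken between the separate, relaxed molecules of the two sides, right-hand side less left-hand side; two reaction energies within 1.0 kcal/mol of each other are too close to call; otherwise the more negative one is named as the lower; neither the level nor the medium changes: each number is a reaction energy at B3LYP-D3(BJ)/def2-SVP in the gas phase; each free energy is that of ideal gases at 1 atm and 298.15 K; where two molecules become one, the free motion of two is traded for vibration in one, and the entropy so lost puts the reaction energy in free energy above the electronic one.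

The hydrogen member has a reaction energy of -80.2 kcal/mol in electronic energy, the bromo member one of -88.0 kcal/mol; the bromo member's reaction energy is the lower of the two, by 7.8 kcal/mol.

For the reaction energy in free energy the calculation returns -61.7 kcal/mol for the hydrogen member and -69.5 kcal/mol for the bromo member: a difference of 7.8 kcal/mol, and the bromo member lies lower.

Run the bromo member's reaction forwards and the hydrogen member's backwards, on paper: the energy of that exchange is the bromo member's reaction energy less the hydrogen member's.

Between electronic energy and free energy the shifts in reaction energy are +18.5 kcal/mol for the hydrogen member, +18.5 kcal/mol for the bromo member: the difference stays at -7.8 kcal/mol, the same to the tenth.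

The count for this class covers 245 pairs built from 172 reactions: a reaction energy shifts by 17.8 kcal/mol in the median, a difference by 0.7 kcal/mol (sizes only); eight in ten differences change by 1.3 kcal/mol at most; ranking is possible in electronic energy for 156 pairs: in free energy the ranking comes out the same in 143, opposite in none, too close to call in 13; this pair was itself counted for the class.

For a pair of the class that was not counted, estimate the difference in free energy by the one in electronic energy; eight times out of ten the two lie within 1.3 kcal/mol; of the 156 ranked pairs the ranking survives in 143; for a single reaction energy the median shift is 17.8 kcal/mol: at least twice a difference's 0.7 kcal/mol; the counts compare one setting with the other and give no verdict on the harmonic treatment.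

In this pair the difference is the same to the tenth at both settings, within the rule's 1.3 kcal/mol; in electronic energy as in free energy, the lower reaction energy belongs to the bromo member.

How often such an estimate holds was counted on some computed cases of the class; for further cases it may hold less often.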